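What happens in this step, `CCS[C:2](=O)[O:5]/[CH:8]=[CH:3]\[CH:4]=[N:9]\C>>CCS[C:2](=O)[N:9](C)/[CH:4]=[CH:3]\[CH:8]=[O:5]`?

Begin with what sits on the reacting atoms. C2 bears a doubly bonded oxygen and an ethylthio group, and its third neighbour on the left is O5. O5 is joined to C8, C8 is doubly bonded to C3, and C3 is joined to C4. C4 is doubly bonded to N9, and N9 carries a methyl group. On the right, N9 sits on C2, and O5 is the oxygen of a C8-O5 double bond at the end of the chain.

So N9-C2 forms and O5-C2 breaks. C4-C3 rises to a double bond and C8-O5 rises to a double bond, while N9-C4 drops to a single bond and C3-C8 drops to a single bond. The step drawn here, read from left to right, is a 1,5-shift of an acyl group from oxygen to nitrogen. For following these bonds, by bond order is meant the Wiberg bond order in the IAO basis.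

Now take the forecaster's view of the structures. The forecaster reasoned that N9 would add to C2 and build up tetrahedral character there. It reasoned that O5-C2 would loosen only after that. The forecaster argued that adding the nitrogen would be the charge-demanding event, and that the oxygen would leave easily from the tetrahedral arrangement. N9-C2 should therefore run ahead of O5-C2. The path should then fall into two stages, one tetrahedral-like and one of cleavage. The transition state should sit at the point of greatest tetrahedral character, in a central position. The forecaster assumed that a polar transition state would get no help from solvent or a proton relay, and that C2 would be only moderately electrophilic. Both should weigh on the barrier.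

Now for the energies along the path: the level is B3LYP-D3(BJ)/def2-SVP in the gas phase and the energies are given in electronic energy, unless something else is named; a barrier is counted from the minimum at the reactant end of the path. The atoms to watch are N9, C2 and O5: 26% into the stretch of the path in which the bonds change, the electronic energy at B3LYP-D3(BJ)/def2-SVP in the gas phase stands at 7.4 kcal/mol above the minimum at the reactant end of the path; N9-C2 is 2.01 Å long (bond order 0.32), O5-C2 is 1.45 Å long (0.84).

Where does the transition state lie? The transition state comes at 29% of the stretch of the path in which the bonds change. The blind forecast that the transition state would be central does not hold: judged by how far the bond changes have come, the transition state is early.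

The calculation places a barrier of 7.7 kcal/mol in electronic energy above the minimum at the reactant end of the path at B3LYP-D3(BJ)/def2-SVP in the gas phase on this step. Beside it stands a barrier of 10.3 kcal/mol in electronic energy above the minimum at the reactant end of the path at ωB97M-V/def2-TZVP//B3LYP-D3(BJ)/def2-SVP in the gas phase. On the height of the climb, the blind forecast of 27.0 kcal/mol for the barrier in electronic energy above the minimum at the reactant end of the path at B3LYP-D3(BJ)/def2-SVP in the gas phase lies 19.3 kcal/mol over the calculated value.

Now the shape of the profile. The blind forecast that the path would run in two stages does not hold: the path has a single stage.

And in what sequence do the two bonds at C2 change? N9-C2 is half changed at 35% of the stretch of the path in which the bonds change, and O5-C2 is half changed at 45% of that stretch. The blind forecast that N9-C2 would change before O5-C2 along the path has the numbers leaning in its favour: they put N9-C2 ahead, though not by enough on every measure for a firm call.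

Watch the atoms N9, C2 and O5 once more: 99% into the stretch of the path in which the bonds change, the electronic energy at B3LYP-D3(BJ)/def2-SVP in the gas phase stands at 9.5 kcal/mol below the minimum at the reactant end of the path; N9-C2 is 1.43 Å long (bond order 0.98), O5-C2 is 2.62 Å long (0.03). At 99% of that stretch the path is not yet at its end: the energy there lies 4.5 kcal/mol above the minimum at the product end of the path. The calculation finds a -14.0 kcal/mol reaction energy in electronic energy between the minima at the two ends of the path at B3LYP-D3(BJ)/def2-SVP in the gas phase.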